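The bonds to be made in `F[C:8]([CH:4]=[C:7]=[O:9])=[O:5].C[C:2]#[CH:10]>>C[c:2]1[o:5][c:8](F)[cH:4][c:7](=[O:9])[cH:10]1` are O5-C2 and C7-C10.

As drawn, from left to right, this step is a [4+2] cycloaddition of an alpha-oxoketene with an alkyne to a 4H-pyran-4-one.

What is each molecule? The ketene partner `[O:9]=[C:7]=[CH:4][C:8](=[O:5])F` is a chain: C8 bears the fluorine and a double bond to O5, and C4, with its hydrogen, links C8 to C7, which is doubly bonded to both C4 and O9. The alkyne `[CH:10]#[C:2]C` is propyne, with a methyl group on C2 and a hydrogen on C10. The product `Cc1cc(=O)cc(F)o1` holds a six-membered ring with one oxygen atom.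

What has to be broken? As drawn, no pair of atoms parts company; the bonds that remain change their order instead.

Which orders change? O5-C8 drops to a single bond, and C4-C7 drops to a single bond. C8-C4 rises to a double bond. C2-C10, triple on the left, is a double bond in the ring.

Electronic energies in the gas phase are used throughout; reaction energies are differences between the separate, relaxed molecules of the two sides; one set of geometries, optimised at B3LYP-D3(BJ)/def2-SVP, serves both levels.

This step's reaction energy is -49.6 kcal/mol at B3LYP-D3(BJ)/def2-SVP and -42.5 kcal/mol at B3LYP-D3(BJ)/def2-TZVP: the reaction energy shifts by +7.1 kcal/mol.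

Within the class, over 277 counted steps, shifts run from +7.0 kcal/mol to +8.8 kcal/mol in eight cases of ten, with a median of +7.7 kcal/mol; among those counted, this step lies inside that span.

Given a further step of the class, the class's rule gives that step's reaction energy at B3LYP-D3(BJ)/def2-TZVP as the one at B3LYP-D3(BJ)/def2-SVP plus 7.7 kcal/mol; 1.1 kcal/mol is the margin, that span's farthest reach from its median; the margin tells how well the one level can stand in for the other in this class, not how accurate either is.

Worked on this step, -49.6 kcal/mol plus 7.7 kcal/mol makes -41.9 kcal/mol, where B3LYP-D3(BJ)/def2-TZVP gives -42.5 kcal/mol; the difference, 0.6 kcal/mol, is inside the margin.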